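The forecaster could see the two drawn reactants, the drawn product and the bonds that change; no energy, length or charge from the calculation was available to it. The starting point is this: partner A is `[H][H]`, which bears Ha and Hb, and partner B is `N=[C:6]=[CH:5]C1OC1O`, which bears C5 and C6. Read off the drawings, `N=[C:6]=[CH:5]C1OC1O` carries a cumulated chain of nitrogen, C6 and C5, and C5 is attached to a three-membered ring of two carbons and one oxygen, one carbon of which bears a hydroxyl group. In the product `[H]/N=[CH:6]/[CH2:5]C1OC1O` both hydrogen atoms have been delivered to the chain. C6-Ha forms, C5-Hb forms, and Hb-Ha breaks. The reacting atoms Ha, Hb, C5 and C6 close a ring of four atoms at the transition state.

From these structures the forecaster reasoned that a side-on addition of the hydrogen molecule across a carbon-carbon double bond would be forbidden in the orbital sense, so that the barrier should be intrinsically high. It reasoned further that the central carbon of the chain would be electrophilic and the terminal carbon nucleophilic, so that one hydrogen could travel with hydridic and the other with protonic character. The forecaster thought that such a heterolytic cleavage would soften the barrier. The forecaster judged that the strength of the bond between the two hydrogen atoms would nevertheless decide the height of the climb. For the geometry, the forecaster pictured a clearly stretched Hb-Ha distance. It expected C6-Ha to be the more advanced of the two new bonds, since the forecaster thought C6 the more reactive carbon. With the old bond loosened and both new bonds partly made, the forecaster concluded that the transition state would lie between the two ends of the path.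

Turning to the optimised saddle point, the bond between the two hydrogen atoms comes up for inspection with Hb-Ha measuring 0.76 Å at the reactant end of the path and Hb-Ha measuring 0.94 Å at the transition state. On this distance, the forecast of 1.05 Å for Hb-Ha is 0.11 Å longer than the calculated value and counts as a hit. The new bond at the central carbon is found with C6-Ha measuring 1.28 Å, to be set beside C6-Ha measuring 1.11 Å at the product end of the path. The blind forecast of 1.52 Å for C6-Ha at the transition state is 0.24 Å longer than the calculated value. The other new bond shows C5-Hb measuring 2.03 Å.

How far each bond has come is a question of bond orders, and for these the charges are IAO charges and the bond orders are of Wiberg's kind, in the IAO basis, at B3LYP-D3(BJ)/def2-SVP. In that measure, Hb-Ha has made 68% of its change in bond order at the transition state, and C6-Ha has made 52% of its change in bond order. For the remaining bond, C5-Hb has made 7% of its change in bond order. Across the set, on average the three forming and breaking bonds stand at 42% of their change in bond order. Regarding the place of the saddle point on the path, the blind forecast that the transition state would be central holds: the transition state is central.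

The distribution of these changes is described by a synchronicity of 0.58 at the transition state, and the path runs in two stages through a single transition state, with no minimum between them. The vibration that carries the system across the saddle point has a single imaginary frequency of 947i cm-1. The electron count of the fragments has also been followed: partner A has given up 0.45 e of charge at the transition state.

What remains is the energy. As a convention, the level is M06-2X/def2-TZVP//B3LYP-D3(BJ)/def2-SVP in the gas phase and the energies are given in electronic energy, unless something else is named; a barrier is counted from the complex of the two partners. The whole step is characterised by a reaction energy in electronic energy between the minima at the two ends of the path at M06-2X/def2-TZVP//B3LYP-D3(BJ)/def2-SVP in the gas phase that comes to -38.6 kcal/mol. The climb to the four-atom ring comes out as a barrier of 58.5 kcal/mol in electronic energy above the complex of the two partners at M06-2X/def2-TZVP//B3LYP-D3(BJ)/def2-SVP in the gas phase. For this height, the blind forecast of 56.0 kcal/mol for the barrier in electronic energy above the complex of the two partners at M06-2X/def2-TZVP//B3LYP-D3(BJ)/def2-SVP in the gas phase lies 2.5 kcal/mol under the calculated value.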